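The drawn structures frame this case: `CCc1c(cccc1)NC(=O)/[CH:5]=[CH:7]/c1ccccc1.[CH:6]1=[CH:8][CH:9]=[CH:4]C1.N(c1c(c(=O)c1Nc1ccccc1)=O)c1ccccc1>>c1(ccccc1)[C@@H:7]1[C@H:5]([C@H:4]2C[C@@H:6]1[CH:8]=[CH:9]2)C(=O)Nc1ccccc1CC.O=c1c(c(Nc2ccccc2)c1=O)Nc1ccccc1`. Read left to right, the step is a Diels-Alder reaction of an unsaturated carbonyl compound with a squaramide beside it. In the substrate, C5 carries the amide carbonyl carbon and C7 carries a phenyl ring, while the amide nitrogen bears a second phenyl ring with an ethyl group on the neighbouring ring carbon. In the cyclopentadiene, C6 and C4 are the outer carbons of the diene unit, and a methylene carbon joins them. The diphenylsquaramide stands unchanged on both sides as drawn. Two bonds form, C7-C6 and C5-C4. C5-C7 becomes a single bond, as do C6-C8 and C9-C4, and C8-C9 rises to a double bond.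

The forecaster had the structures, the bonds that change, the method and what was asked, but no number. The forecaster reasoned that the amide nitrogen would donate into the carbonyl group and make the alkene of the substrate a poor acceptor. It expected the phenyl group to lose part of its conjugation with the alkene at the transition state. The forecaster expected the two nitrogen-hydrogen groups of the diphenylsquaramide to hold the amide carbonyl oxygen. That contact should draw electron density from the alkene and recover some activation. The forecaster assumed that the attraction between the partners would earn the barrier no credit. The forecaster inferred a figure for the barrier from these points.

For the geometry, the forecaster reasoned that the carbonyl group would polarise the alkene and make C7 the electrophilic end. It expected C7-C6 to be the shorter of the two forming bonds at the saddle point, and it thought the contact with the diphenylsquaramide would strengthen that bias. The forecaster judged that the phenyl group on C7 would temper the difference by stabilising developing charge or radical character there. It expected a moderate gap between the two lengths.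

The origin of both energies and geometries is OrbMol v2, a neural network potential. The potential mimics ωB97M-V/def2-TZVPD. A small network trained on related steps at the potential's target DFT level corrected geometries and energies alike. Energies are gas-phase electronic energy, measured from the reactant-side minimum; at the start of the path the molecules lie together as one complex. The calculation arrives at an 18.4 kcal/mol barrier. The blind forecast of 20.0 kcal/mol for the barrier turned out 1.6 kcal/mol too high. Across the step as a whole stands a reaction energy of -22.1 kcal/mol between the two end minima, the products staying together as one complex. Only one starting arrangement and conformer of the partners was followed.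

Next comes the geometry. The bond orders are of Wiberg's kind, from GFN2-xTB. What do the bonds look like at the saddle point? The two new bonds show a C7-C6 bond order of 0.33 in the transition state and a C5-C4 bond order of 0.29. The bonds drawn double in the reactants have a C5-C7 bond order of 1.43, a C6-C8 bond order of 1.45 and a C9-C4 bond order of 1.48. The bond drawn single between the two double bonds of the cyclopentadiene carries a C8-C9 bond order of 1.40.

For scale, the product has C7-C6 of length 1.57 Å at the product end of the path and C5-C4 at 1.57 Å at the path's product end. The computed saddle point shows C7-C6 measuring 2.16 Å. The guess of 2.13 Å for C7-C6 came out 0.03 Å too short. The other new bond appears with C5-C4 of length 2.26 Å at the saddle. The forecast of 2.38 Å for C5-C4 proved 0.12 Å too long. A hydrogen bond that is not drawn joins a hydrogen on nitrogen of the diphenylsquaramide to a carbonyl oxygen (two bonds from C5) at all three points. Not drawn is a hydrogen bond at all three points, from another hydrogen on nitrogen of the diphenylsquaramide to a carbonyl oxygen (two bonds from C5). The carbonyl group on the alkene lies away from the diene (exo), and the other approach is not told here.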